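`C/[N+:9]([CH2-:7])=[CH:3]\C#N.O=C(C(F)(F)F)[CH:1]=[CH2:8]`

Bonds first. C3-C8 forms and C7-C1 forms. That joins the two carbon ends of `C/[N+:9]([CH2-:7])=[CH:3]\C#N` to the two alkene carbons of `O=C(C(F)(F)F)[CH:1]=[CH2:8]`. C8-C1 drops to a single bond, and so does N9-C3. N9 lies between C7 and C3, so the ring that closes in `C[N:9]1[CH2:7][C@@H:1](C(=O)C(F)(F)F)[CH2:8][C@H:3]1C#N` has five members. C3 carries the cyano group. C1 carries the trifluoroacetyl group. The approach I am looking at is endo, with the enone s-cis.

One saddle point, then. How high is it? And which number do I mean when I say that? What does each kind of energy make of the same point? What do other levels make of the same geometries? I fix a convention before I quote anything: what follows is electronic energy at ωB97M-V/def2-TZVP on geometries from B3LYP-D3(BJ)/def2-SVP in the gas phase wherever nothing else is named, with each barrier counted from the separated molecules.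

I begin with the bare value. The saddle point has a barrier in electronic energy above the separated molecules at ωB97M-V/def2-TZVP//B3LYP-D3(BJ)/def2-SVP in the gas phase that comes to -9.9 kcal/mol. That is my reference.

Now I walk through the kinds of energy, one at a time. As the opening move, going from electronic energy to electronic energy with zero-point energy at B3LYP-D3(BJ)/def2-SVP in the gas phase raises the barrier, counted from the separated molecules, by 1.9 kcal/mol. With it I get a barrier in electronic energy with zero-point energy above the separated molecules at ωB97M-V/def2-TZVP//B3LYP-D3(BJ)/def2-SVP in the gas phase that comes to -8.0 kcal/mol.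

I need one definition before I go on. The enthalpy of activation is the enthalpy of the saddle point minus that of the starting molecules, thermal terms included. The result is a barrier in enthalpy above the separated molecules at ωB97M-V/def2-TZVP//B3LYP-D3(BJ)/def2-SVP in the gas phase that comes to -8.7 kcal/mol. Seen as a shift, going from electronic energy to enthalpy at B3LYP-D3(BJ)/def2-SVP in the gas phase raises the barrier, counted from the separated molecules, by 1.2 kcal/mol.

I move one kind further. I now hold a barrier in free energy (harmonic, 1 atm) above the separated molecules at ωB97M-V/def2-TZVP//B3LYP-D3(BJ)/def2-SVP in the gas phase that comes to 5.3 kcal/mol. In the calculation, going from electronic energy to free energy (harmonic, 1 atm) at B3LYP-D3(BJ)/def2-SVP in the gas phase raises the barrier, counted from the separated molecules, by 15.2 kcal/mol.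

What do the low modes do? With them treated separately I find a barrier in free energy (low modes after Grimme, 1 atm) above the separated molecules at ωB97M-V/def2-TZVP//B3LYP-D3(BJ)/def2-SVP in the gas phase that comes to 6.0 kcal/mol.

I come back to the standard state at the end. Levels now, on the same geometries. Side by side, the barrier in electronic energy above the separated molecules in the gas phase, always with the saddle point and the minima on both sides as optimised at B3LYP-D3(BJ)/def2-SVP, comes to -14.2 kcal/mol at B3LYP-D3(BJ)/def2-SVP, -10.1 kcal/mol at M06-2X/def2-TZVP, -8.4 kcal/mol at ωB97X-D/def2-TZVP and -9.9 kcal/mol at ωB97M-V/def2-TZVP. Taken one at a time, set against B3LYP-D3(BJ)/def2-SVP, M06-2X/def2-TZVP//B3LYP-D3(BJ)/def2-SVP raises the barrier, counted from the separated molecules, by 4.1 kcal/mol, both in electronic energy in the gas phase. Likewise, set against B3LYP-D3(BJ)/def2-SVP, ωB97X-D/def2-TZVP//B3LYP-D3(BJ)/def2-SVP raises the barrier, counted from the separated molecules, by 5.8 kcal/mol, both in electronic energy in the gas phase.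

Solvent next. For acetonitrile, going from the gas phase to a conductor-like polarizable continuum model of acetonitrile at B3LYP-D3(BJ)/def2-SVP, in electronic energy, raises the barrier, counted from the separated molecules, by 1.5 kcal/mol. With the other model, going from the gas phase to the SMD (solvation model based on density) continuum model of acetonitrile at B3LYP-D3(BJ)/def2-SVP, in electronic energy, raises the barrier, counted from the separated molecules, by 1.3 kcal/mol. For toluene, going from the gas phase to a conductor-like polarizable continuum model of toluene at B3LYP-D3(BJ)/def2-SVP, in electronic energy, moves the barrier, counted from the separated molecules, by 0.8 kcal/mol, which counts as about the same. And again, going from the gas phase to the SMD (solvation model based on density) continuum model of toluene at B3LYP-D3(BJ)/def2-SVP, in electronic energy, raises the barrier, counted from the separated molecules, by 1.3 kcal/mol.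

The standard state is what remains. Computed for it, going from electronic energy to free energy (low modes after Grimme, 1 M) at B3LYP-D3(BJ)/def2-SVP in the gas phase raises the barrier, counted from the separated molecules, by 14.0 kcal/mol. The number I write down for this last setting is a barrier in free energy (low modes after Grimme, 1 M) above the separated molecules at ωB97M-V/def2-TZVP//B3LYP-D3(BJ)/def2-SVP in the gas phase that comes to 4.1 kcal/mol.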